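Look at the reactant `N[CH:5]([C:9](=O)[CH:4]=[CH2:7])[NH2:6]` before anything else. C5 is a carbon that carries two amino groups and one hydrogen. One of those nitrogens is N6, and it holds H6. On its other side C5 is joined to the carbonyl carbon C9, and C9 carries the vinyl group made of C4 and C7, with C7 at the open end.

What has to happen to reach `[H]/[N:6]=[CH:5]/N` and `[CH3:7][CH:4]=[C:9]=O`? The N6-H6 bond breaks. The C7-H6 bond forms. The C5-C9 bond breaks, and the molecule parts into two pieces. Among the bonds that remain, C5-N6 rises to a double bond, C9-C4 rises to a double bond, and C4-C7 drops to a single bond. Count the atoms involved: H6, N6, C5, C9, C4 and C7 make a ring of six atoms in the transition state.

What would you expect from the drawing alone? A forecaster who saw only the structures reasoned that C5 could carry positive character because it bears two nitrogen atoms. It reasoned that the enone part could take up negative character through its carbonyl oxygen. The carbon-carbon cleavage was therefore expected to run ahead of the hydrogen transfer. The forecaster thought that the strong bond from nitrogen to hydrogen would make the hydrogen motion lag. The path should then look like two consecutive events, cleavage and then relay of the hydrogen. The forecaster judged that the transition state would sit midway, since cleavage would be advanced and hydrogen transfer only partly done. It expected a costly step because a ketene would be a high-energy product, and it thought that the two amino groups would ease the cost.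

Now walk the path from the reactant end. Two conventions come along: by bond order is meant the Wiberg bond order in the IAO basis, and unless something else is named, an energy here is an electronic energy at B3LYP-D3(BJ)/def2-SVP in the gas phase, and a barrier is counted from the minimum at the reactant end of the path.

Where do the three bonds to watch stand in the middle of the stretch? Keep your eye on the gap between C5 and C9 and on the position of H6 between N6 and C7: at 50% of the stretch of the path in which the bonds change the electronic energy at B3LYP-D3(BJ)/def2-SVP in the gas phase is 40.1 kcal/mol above the minimum at the reactant end of the path, with C7-H6 at 1.73 Å (bond order 0.15), N6-H6 at 1.08 Å (0.75), C5-C9 at 2.21 Å (0.39).

Where is the top? The calculation places it a little further on: the transition state lies at 60% of the stretch of the path in which the bonds change. The climb to it comes out as a 42.2 kcal/mol barrier in electronic energy above the minimum at the reactant end of the path at B3LYP-D3(BJ)/def2-SVP in the gas phase. On the same geometries a second calculation gives a 52.5 kcal/mol barrier in electronic energy above the minimum at the reactant end of the path at ωB97M-V/def2-TZVP//B3LYP-D3(BJ)/def2-SVP in the gas phase. On the height, the blind forecast of 37.0 kcal/mol for the barrier in electronic energy above the minimum at the reactant end of the path at B3LYP-D3(BJ)/def2-SVP in the gas phase came out 5.2 kcal/mol too low. On the location of the top, the blind forecast that the transition state would be central holds: judged by how far the bond changes have come, the transition state is central.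

Which bond moves when? For the carbon-carbon bond the calculation finds that C5-C9 reaches half of its change at 43% of the stretch of the path in which the bonds change. For the two bonds to H6, N6-H6 reaches half of its change at 66% of that stretch, and C7-H6 reaches half of its change at 66% of that stretch. On the sequence: the blind forecast that C5-C9 would change before N6-H6 along the path holds: along the path C5-C9 changes before N6-H6. On the number of events in the path: the forecast that the path would run in two stages does not hold: along the path the bonds change in one stage.

What is left to see at the product end? Look at how the two fragments stand apart and at where H6 has settled: at 99% of the stretch of the path in which the bonds change the electronic energy at B3LYP-D3(BJ)/def2-SVP in the gas phase is 12.8 kcal/mol above the minimum at the reactant end of the path, with C7-H6 at 1.10 Å (bond order 0.87), N6-H6 at 1.83 Å (0.07), C5-C9 at 2.60 Å (0.03).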